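All right, let us start from what is on the board: `CC(C)(C)[C:7]#[N+:9][CH2-:5].FC(F)(F)[C:1]#[N:3]>>CC(C)(C)[C:7]1=[N:9][CH2:5][N:3]=[C:1]1C(F)(F)F`. On the left, a tert-butyl group sits on C7, and C7 carries a triple bond to N9, which bears the positive formal charge. N9 is joined to C5, a methylene end with the negative formal charge. In the second molecule, a trifluoromethyl group sits on C1, and C1 carries a triple bond to N3. For our names, partner A is `[CH2-:5][N+:9]#[C:7]C(C)(C)C`, which bears C5, C7 and N9, and partner B is `[N:3]#[C:1]C(F)(F)F`, which bears C1 and N3.

The step drawn here, read from left to right, is a 1,3-dipolar cycloaddition of a nitrile ylide to a nitrile. The product is a five-membered ring. To reach it, C7-C1 forms and C5-N3 forms, so two bonds form in this step. C1-N3 and C7-N9 are each drawn triple on the left and double on the right. That leaves us several open questions. How long are the new contacts at the saddle point, and how far has each come? Which partner gives electrons? What does it cost to bend each partner into shape? And how high is the barrier?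

We begin with the geometry. The optimised saddle point shows lengths of 2.27 Å for C7-C1 and 2.55 Å for C5-N3 at the transition state, and it has a single imaginary frequency of 174i cm-1. Now for the bond orders: the charges are IAO charges and the bond orders are of Wiberg's kind, in the IAO basis, at B3LYP-D3(BJ)/def2-SVP. The calculation assigns C7-C1 with a bond order of 0.26 at the transition state and C5-N3 with a bond order of 0.16. For the bonds already present, we find C1-N3 with a bond order of 2.63 and C5-N9 with a bond order of 1.58. Across the new bonds, the two forming bonds have made 17% of their change in bond order on average, and this is an early transition state. Along the path, the path has a single stage.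

Which way do the electrons go? At this point, partner A has given up 0.24 e of charge at the transition state, and partner B has taken up 0.24 e of charge at the transition state. Which pair of frontier orbitals lies closer? Here the gap from the HOMO of partner B to the LUMO of partner A at B3LYP-D3(BJ)/def2-SVP, 10.5 eV, is larger than the gap from the HOMO of partner A to the LUMO of partner B at B3LYP-D3(BJ)/def2-SVP, 4.4 eV.

Next comes the cost of bending the partners, and for that we need energies. Energies are given in electronic energy at ωB97X-D/def2-TZVP//B3LYP-D3(BJ)/def2-SVP in the gas phase, unless something else is named, and a barrier is counted from the separated molecules. For the two partners, the electronic distortion energy of partner B at B3LYP-D3(BJ)/def2-SVP in the gas phase, 8.2 kcal/mol, is larger than that of partner A, 6.7 kcal/mol. Against that cost stands an electronic interaction energy of -21.6 kcal/mol between the two distorted partners at the transition state at B3LYP-D3(BJ)/def2-SVP in the gas phase.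

How high is the barrier, then? We arrive at a barrier in electronic energy above the separated molecules at ωB97X-D/def2-TZVP//B3LYP-D3(BJ)/def2-SVP in the gas phase that comes to -1.1 kcal/mol. Beside it stands a barrier in electronic energy above the complex of the two partners at ωB97X-D/def2-TZVP//B3LYP-D3(BJ)/def2-SVP in the gas phase that comes to 3.5 kcal/mol. The minus sign means that the saddle point lies below the separated molecules, which first bind to a complex 4.6 kcal/mol below them.

Where does the step end? The calculation closes the ring with a -72.4 kcal/mol reaction energy in electronic energy between the separate, relaxed molecules of the two sides at ωB97X-D/def2-TZVP//B3LYP-D3(BJ)/def2-SVP in the gas phase.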